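Start with the azide `COC(=O)[N:1]=[N+:4]=[N-:8]`: the ester group sits on N1, N4 is the central nitrogen, and N8 is the terminal one, with no substituent. The alkene `COC[CH:3]=[C:9](C)C` has two methyl groups on C9, while C3 carries a hydrogen and a methoxymethyl group. Both ends of the azide can reach both ends of the alkene, and that gives a fork with two pairings. Each pairing forms two bonds and closes a five-membered ring. In both cases C9-C3 drops to a single bond and N1-N4 drops to a single bond.

The first pairing is the methyl-bearing carbon at substituted nitrogen path, `COC(=O)[N:1]=[N+:4]=[N-:8].COC[CH:3]=[C:9](C)C>>COC[C@@H:3]1[N:8]=[N:4][N:1](C(=O)OC)[C:9]1(C)C`. Here N1-C9 and N8-C3 form, and C9 with its two methyl groups ends up beside the ester-bearing N1. Walking round the ring gives C3, N8, N4, N1, C9. The other pairing is the methyl-bearing carbon at terminal nitrogen path, `COC(=O)[N:1]=[N+:4]=[N-:8].COC[CH:3]=[C:9](C)C>>COC[C@H:3]1[N:1](C(=O)OC)[N:4]=[N:8][C:9]1(C)C`. Here N1-C3 and N8-C9 form, and C3 with its methoxymethyl group ends up beside N1. Walking round this ring gives C3, N1, N4, N8, C9. The atoms are the same in both products, and only their neighbours differ.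

What should the structures lead one to think? The forecaster reasoned that the ester group would draw electron density out of the azide. It reasoned that the two methyl groups would make the alkene the donor and the azide the acceptor. The forecaster expected the filled orbital of the alkene to have its larger coefficient on C3. It expected the empty orbital of the azide to have its larger coefficient on N8. Pairing the largest coefficients should join C3 to N8 and C9 to N1. The forecaster judged that this electronic match should outweigh the penalty of bringing the methyl groups near the ester group. The forecaster expected that the substituted-nitrogen path would have the lower barrier.

What follows is electronic energy at ωB97M-V/def2-TZVP on geometries from B3LYP-D3(BJ)/def2-SVP in the gas phase, with each barrier counted from the separated molecules, wherever nothing else is named. As for the barriers, the blind forecast that the methyl-bearing carbon at substituted nitrogen path would have the lower barrier does not hold: the barrier in electronic energy above the separated molecules at ωB97M-V/def2-TZVP//B3LYP-D3(BJ)/def2-SVP in the gas phase on the methyl-bearing carbon at substituted nitrogen path, 19.1 kcal/mol, and that on the methyl-bearing carbon at terminal nitrogen path, 19.2 kcal/mol, are about the same.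

Now the saddle points. At the transition state of each path the reacting atoms form a ring of five atoms. By bond order is meant the Wiberg bond order in the IAO basis, at B3LYP-D3(BJ)/def2-SVP.

Take the pairing of C9 with N1 and C3 with N8. Its saddle point shows lengths of 2.26 Å for N1-C9 and 2.16 Å for N8-C3 at the transition state of the methyl-bearing carbon at substituted nitrogen path. In bond-order terms, the two forming bonds have made 30% of their change in bond order on average.

Next, the pairing of C3 with N1 and C9 with N8. This saddle point has lengths of 2.20 Å for N1-C3 and 2.13 Å for N8-C9 at the transition state of the methyl-bearing carbon at terminal nitrogen path. Here, the two forming bonds have made 33% of their change in bond order on average.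

Back to the common zero, where the barrier in electronic energy above the separated molecules at ωB97M-V/def2-TZVP//B3LYP-D3(BJ)/def2-SVP in the gas phase of the methyl-bearing carbon at terminal nitrogen path and that of the methyl-bearing carbon at substituted nitrogen path lie 0.1 kcal/mol apart, which counts as about the same. The methyl-bearing carbon at substituted nitrogen path and the methyl-bearing carbon at terminal nitrogen path lie too close to name a winner.

What sets the two transition states apart? Position along the path comes up here, and the transition state is early in both paths. The mean share of their change in bond order that the two forming bonds have made at the transition state of the methyl-bearing carbon at substituted nitrogen path, 30%, and that at the transition state of the methyl-bearing carbon at terminal nitrogen path, 33%, are about the same. On the balance between the two forming bonds, the synchronicity at the transition state of the methyl-bearing carbon at substituted nitrogen path, 0.84, is smaller than that at the transition state of the methyl-bearing carbon at terminal nitrogen path, 0.92.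

Now the products. Comparing the two rings, the reaction energy in electronic energy between the separate, relaxed molecules of the two sides at ωB97M-V/def2-TZVP//B3LYP-D3(BJ)/def2-SVP in the gas phase on the methyl-bearing carbon at substituted nitrogen path, -33.4 kcal/mol, is higher than that on the methyl-bearing carbon at terminal nitrogen path, -35.3 kcal/mol.

For a second view of the barriers, the barrier in electronic energy above the separated molecules at B3LYP-D3(BJ)/def2-SVP in the gas phase on the methyl-bearing carbon at substituted nitrogen path, 11.2 kcal/mol, and that on the methyl-bearing carbon at terminal nitrogen path, 10.9 kcal/mol, are about the same.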